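Take the step as drawn, and read off what sits at the reacting atoms: `c1ccc([C:2]#[N+:3][CH2-:8])cc1.C[N:4]=[CH2:6]>>C[N:4]1[CH2:8][N:3]=[C:2](c2ccccc2)[CH2:6]1`. As drawn, from left to right, this step is a 1,3-dipolar cycloaddition of a nitrile ylide to an imine. What does the ylide, `[CH2-:8][N+:3]#[C:2]c1ccccc1`, carry? C2 bears a phenyl group and is triply bonded to N3, which has a formal plus charge; N3 is also joined to C8, a methylene end with a formal minus charge. And the imine, `[CH2:6]=[N:4]C`? Its double bond joins C6, a methylene end, to N4, and N4 carries a methyl group. Which bonds must you draw? Two form: C2-C6 joins the phenyl-bearing carbon of the ylide to the methylene carbon of the imine, and C8-N4 joins the methylene carbon of the ylide to the imine nitrogen. C6-N4 drops to a single bond. The triple bond of the ylide is drawn double in the product, `C[N:4]1[CH2:8][N:3]=[C:2](c2ccccc2)[CH2:6]1`, which carries no formal charges. What ring do you get? It has five atoms: N4, C8, N3, C2 and C6. Every barrier is taken from the separated molecules; a solvent model enters by single points alone, on the geometries optimised in the gas phase; every barrier here is an electronic energy at B3LYP-D3(BJ)/def2-SVP. This step has a barrier of 2.4 kcal/mol in the gas phase and one of 3.1 kcal/mol in a conductor-like polarizable continuum model of toluene; that makes a shift of +0.7 kcal/mol. Across the 31 steps counted in this class, eight of ten shifts lie from +0.4 kcal/mol to +1.6 kcal/mol, around a median of +0.9 kcal/mol; this step, itself counted, lies within that span. As for a further step of this class, to get the barrier in the conductor-like model of toluene, add 0.9 kcal/mol to the one in the gas phase; the margin on that is 0.7 kcal/mol, the farthest that the span runs from its median; the margin takes up the spread of the shift: how near a continuum model comes to a real solvent is another matter; with 0.7 kcal/mol of margin on 0.9 kcal/mol, eight cases of ten share the sign of the shift, while its size runs from +0.4 kcal/mol to +1.6 kcal/mol: which way is settled, how far is not. Taking this step as the case, 2.4 kcal/mol plus 0.9 kcal/mol is 3.3 kcal/mol; the barrier computed in the conductor-like model of toluene is 3.1 kcal/mol, so that 0.2 kcal/mol lies between the two, inside the margin; the barrier in the gas phase, left as it is, lies 0.7 kcal/mol from the value computed in the conductor-like model of toluene.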